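The cyclopropyl member is `COC(=O)[CH-:5][S@@+:3](C)[CH2:6]/[CH:1]=[CH:2]/C1CC1`: an ester group sits on C5, which carries a formal negative charge, and C5 is bonded to S3, a sulfur with a formal positive charge that also bears a methyl group. From S3 runs the chain C6, C1, C2, with a double bond between C1 and C2 and the cyclopropyl group on C2. The trifluoromethyl member, `COC(=O)[CH-:5][S@@+:3](C)[CH2:6]/[CH:1]=[CH:2]/C(F)(F)F`, differs in that one group: a trifluoromethyl group stands on C2. The step is drawn as `COC(=O)[CH-:5][S@@+:3](C)[CH2:6]/[CH:1]=[CH:2]/C1CC1>>COC(=O)[C@@H:5]([S:3]C)[C@@H:2](C1CC1)[CH:1]=[CH2:6]`. C2-C5 forms and C6-S3 breaks in both members. C1-C6 rises to a double bond and C2-C1 drops to a single bond. C5, S3, C6, C1 and C2 stand in one chain, so the new bond joins the two ends of that chain. In the product S3 is a neutral sulfur bearing the methyl group and C5, and C2 bears the varied group and a vinyl group built from C1 and C6. The varied group sits directly on C2, an atom that gains a bond, and the ester group sits on its new partner C5.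

The forecaster reasoned that the decisive interaction would be donation from the lone pair on C5 into the empty orbital of the alkene. The forecaster argued that a trifluoromethyl group would withdraw electron density and lower that orbital, and that C2 would then be more electrophilic. It reasoned that the negative charge building on the allylic fragment would be better tolerated next to a fluorinated carbon. A cyclopropyl group was thought to do the opposite: as a net donor it would raise the orbitals of the alkene and make C2 less inviting to a nucleophile. The forecaster concluded that the trifluoromethyl member would have the lower barrier, and it guessed a size for the gap between the two members.

Here the level is ωB97M-V/def2-TZVP//B3LYP-D3(BJ)/def2-SVP in the gas phase, energies are told in electronic energy and a barrier is measured from the minimum at the reactant end of the path, save where something else is named. The blind forecast that the trifluoromethyl member would have the lower barrier holds: the barrier in electronic energy above the minimum at the reactant end of the path at ωB97M-V/def2-TZVP//B3LYP-D3(BJ)/def2-SVP in the gas phase for the trifluoromethyl member, 15.6 kcal/mol, is lower than that for the cyclopropyl member, 18.5 kcal/mol. On the size of the gap, the blind forecast of 2.0 kcal/mol for the gap by which the trifluoromethyl member would lie below the other, both barriers taken in electronic energy above the minimum at the reactant end of the path at ωB97M-V/def2-TZVP//B3LYP-D3(BJ)/def2-SVP in the gas phase, came out 0.9 kcal/mol too small, which counts as a hit. In the calculation, the barrier in electronic energy above the minimum at the reactant end of the path at ωB97M-V/def2-TZVP//B3LYP-D3(BJ)/def2-SVP in the gas phase of the trifluoromethyl member lies 2.9 kcal/mol below that of the cyclopropyl member. Beside these stands a barrier for the cyclopropyl member of 8.3 kcal/mol in electronic energy above the minimum at the reactant end of the path at B3LYP-D3(BJ)/def2-SVP in the gas phase. The trifluoromethyl member has a barrier for the trifluoromethyl member of 5.4 kcal/mol in electronic energy above the minimum at the reactant end of the path at B3LYP-D3(BJ)/def2-SVP in the gas phase.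

By bond order is meant the Wiberg bond order in the IAO basis, by charge the IAO charge, at B3LYP-D3(BJ)/def2-SVP. How do C6-S3 and C2-C5 stand at each transition state? At the transition state of the cyclopropyl member, C6-S3 is further along than C2-C5, and C6-S3 is further along than C2-C5 at the transition state of the trifluoromethyl member. The mean share of their change in bond order that the two forming and breaking bonds have made at the transition state of the cyclopropyl member, 46%, is larger than that at the transition state of the trifluoromethyl member, 36%. The transition state of the cyclopropyl member is central, and the transition state of the trifluoromethyl member is early. How evenly do the two bonds change? The synchronicity at the transition state of the trifluoromethyl member, 0.52, is smaller than that at the transition state of the cyclopropyl member, 0.58. Where does the step end? The reaction energy in electronic energy between the minima at the two ends of the path at ωB97M-V/def2-TZVP//B3LYP-D3(BJ)/def2-SVP in the gas phase for the trifluoromethyl member, -34.7 kcal/mol, is lower than that for the cyclopropyl member, -32.0 kcal/mol.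

The atom that bears the varied group comes next: the charge on C2 at the transition state of the trifluoromethyl member, -0.20 e, is more negative than that at the transition state of the cyclopropyl member, -0.09 e. Across the new bond, the charge on C5 at the transition state of the cyclopropyl member, -0.44 e, and that at the transition state of the trifluoromethyl member, -0.46 e, are about the same. At the carbon on the breaking bond, the charge on C6 at the transition state of the cyclopropyl member, -0.28 e, is more positive than that at the transition state of the trifluoromethyl member, -0.31 e. The charge on S3 at the transition state of the cyclopropyl member, 0.38 e, is more negative than that at the transition state of the trifluoromethyl member, 0.50 e. Does the charge on S3 go along with the barrier here? In this pair the lower barrier in electronic energy above the minimum at the reactant end of the path at ωB97M-V/def2-TZVP//B3LYP-D3(BJ)/def2-SVP in the gas phase goes with the more positive charge on S3 at the transition state.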